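At the reactant end of the path stand two partners, and the whole step can be written in one line: `CC[NH+:5](CC)[BH3-:6].O=[C:1]=[O:8]>>CC[N:5](CC)[BH2:6].O=[CH:1][OH:8]`. The step drawn here, read from left to right, is a transfer of two hydrogens from an amine borane to carbon dioxide. On the left, N5 carries two ethyl groups, the hydrogen H5 and the boron atom B6, and it bears a formal positive charge. B6 bears the formal negative charge and carries H6 and two further hydrogens. In the second partner, C1 is doubly bonded to O8 and to a second oxygen.

Setting the two sides against each other shows which bonds are at stake. Two bonds form, H5-O8 and H6-C1, and two break, H5-N5 and B6-H6. C1-O8 drops to a single bond. On the right, N5 and B6 remain joined and have lost their formal charges, while C1 holds the former H6 and O8 holds the former H5. The drawing thus settles which atoms exchange partners. It leaves open how high the path stands, where its transition state lies, and how the changes of these bonds relate to one another.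

Barriers are counted from the complex of the two partners; unless something else is named they are given in electronic energy, in the gas phase, at B3LYP-D3(BJ)/def2-SVP. The bond orders are of Wiberg's kind, in the IAO basis.

The atom to watch on the way up is H6, which leaves B6 for C1. 25% into the stretch of the path in which the bonds change, the electronic energy at B3LYP-D3(BJ)/def2-SVP in the gas phase stands at 15.1 kcal/mol above the complex of the two partners; H5-O8 is 1.58 Å long (bond order 0.12), H6-C1 is 1.68 Å long (0.17), H5-N5 is 1.03 Å long (0.76), B6-H6 is 1.26 Å long (0.78).

Where does the transition state lie? The transition state lies at 53% of the stretch of the path in which the bonds change. How high does it stand? The saddle point carries a 23.5 kcal/mol barrier in electronic energy above the complex of the two partners at B3LYP-D3(BJ)/def2-SVP in the gas phase. Beside it stands a 29.2 kcal/mol barrier in electronic energy above the complex of the two partners at ωB97M-V/def2-TZVP//B3LYP-D3(BJ)/def2-SVP in the gas phase. How far have the bond changes come at that point? Judged by how far the bond changes have come, the transition state is central.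

How do H6-C1 and H5-N5 compare at the transition state? H6-C1 is further along than H5-N5 at the transition state. And what of the two bonds at H5, and the two bonds at H6? At the transition state, H5-O8 and H5-N5 are about equally far along; at the transition state, H6-C1 and B6-H6 are about equally far along.

Do H5-O8 and H5-N5 change together or one after the other? Along the path H5-O8 and H5-N5 change together. Where does each of these two bonds reach the midpoint of its change? H5-O8 reaches half of its change at 53% of the stretch of the path in which the bonds change, and H5-N5 reaches half of its change at 53% of that stretch. And the two bonds at H6? H6-C1 reaches half of its change at 45% of that stretch, and B6-H6 reaches half of its change at 44% of that stretch. The path runs in one stage.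

Then H5 is the atom to look at, which leaves N5 for O8. 96% into the stretch of the path in which the bonds change, the electronic energy at B3LYP-D3(BJ)/def2-SVP in the gas phase stands at 11.8 kcal/mol above the complex of the two partners; H5-O8 is 0.99 Å long (bond order 0.76), H6-C1 is 1.12 Å long (0.85), H5-N5 is 1.84 Å long (0.08), B6-H6 is 1.96 Å long (0.06). At 96% of that stretch the path is not yet at its end: the energy there lies 6.4 kcal/mol above the minimum at the product end of the path. The step carries a 5.4 kcal/mol reaction energy in electronic energy between the minima at the two ends of the path at B3LYP-D3(BJ)/def2-SVP in the gas phase.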